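As drawn, the diazo compound `COC(=O)[C:2](C#N)=[N+:6]=[N-:4]` carries a methyl ester group and a cyano group on C2, the carbon that bears the linear unit of N6 and N4. The alkyne `CS[C:8]#[CH:9]` has a methylthio group on C8 and a lone hydrogen on C9. In the product `COC(=O)[C@@:2]1(C#N)[N:6]=[N:4][CH:9]=[C:8]1SC` C2-C8 forms and N4-C9 forms, closing a ring of five atoms in which C2 has become a quaternary stereocentre.

From these structures the forecaster reasoned that the ester and cyano groups would drain electron density from the dipole. It reasoned that the sulfur lone pair would push density toward C9, so that the empty orbital of the dipole should meet the filled orbital of the alkyne. The forecaster expected this pairing to keep the climb low for a cycloaddition. The forecaster thought that a stiff triple bond should keep it from being tiny. For the reaction energy, the forecaster argued that trading two pi bonds for two sigma bonds should release much energy, and it expected the lost conjugation of the two groups on C2 to take something back.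

A height needs a convention: unless something else is named, an energy here is an electronic energy at ωB97M-V/def2-TZVP on geometries from B3LYP-D3(BJ)/def2-SVP in the gas phase, and a barrier is counted from the separated molecules. For this saddle point, whose reacting atoms form a ring of five atoms and whose ester carbonyl group is s-cis to the reacting C2-N6 double bond, the calculation finds a 20.5 kcal/mol barrier in electronic energy above the separated molecules at ωB97M-V/def2-TZVP//B3LYP-D3(BJ)/def2-SVP in the gas phase. On the climb, the blind forecast of 14.0 kcal/mol for the barrier in electronic energy above the separated molecules at ωB97M-V/def2-TZVP//B3LYP-D3(BJ)/def2-SVP in the gas phase was 6.5 kcal/mol too low. Across the whole step the two sides are separated by a -43.7 kcal/mol reaction energy in electronic energy between the separate, relaxed molecules of the two sides at ωB97M-V/def2-TZVP//B3LYP-D3(BJ)/def2-SVP in the gas phase. The blind forecast of -40.0 kcal/mol for the reaction energy in electronic energy between the separate, relaxed molecules of the two sides at ωB97M-V/def2-TZVP//B3LYP-D3(BJ)/def2-SVP in the gas phase was 3.7 kcal/mol too high.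

The same saddle point can be quoted in other kinds of energy. Zero-point energy is the vibrational energy that a molecule keeps even in its lowest vibrational state. With that term included, going from electronic energy to electronic energy with zero-point energy at B3LYP-D3(BJ)/def2-SVP in the gas phase moves the barrier, counted from the separated molecules, by 0.5 kcal/mol, which counts as about the same. One kind further on, going from electronic energy to enthalpy at B3LYP-D3(BJ)/def2-SVP in the gas phase moves the barrier, counted from the separated molecules, by 0.2 kcal/mol, which counts as about the same. The free energy is another matter: going from electronic energy to free energy (harmonic, 1 atm) at B3LYP-D3(BJ)/def2-SVP in the gas phase raises the barrier, counted from the separated molecules, by 13.0 kcal/mol. The computed result is a 33.5 kcal/mol barrier in free energy (harmonic, 1 atm) above the separated molecules at ωB97M-V/def2-TZVP//B3LYP-D3(BJ)/def2-SVP in the gas phase. When the low modes are treated after Grimme, the saddle point stands at a 34.5 kcal/mol barrier in free energy (low modes after Grimme, 1 atm) above the separated molecules at ωB97M-V/def2-TZVP//B3LYP-D3(BJ)/def2-SVP in the gas phase. Changing the standard state as well leaves a 32.6 kcal/mol barrier in free energy (low modes after Grimme, 1 M) above the separated molecules at ωB97M-V/def2-TZVP//B3LYP-D3(BJ)/def2-SVP in the gas phase.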